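At the saddle point of `C=[CH:8][C:7](=O)[N:6](O)[CH:9]=O>>C=[CH:8][CH:9]=O.O=[C:7]=[N:6]O`, the reacting atoms C7, C8, C9 and N6 make up a ring of four atoms. This step is classed by the bonds that change in it: a carbon-carbon bond forms, a carbon-carbon bond breaks, a carbon-nitrogen bond breaks and a carbon-nitrogen single bond becomes a double bond; the other members are steps that start from one molecule, taken from two public data sets and computed anew, that share this pattern. The sorting looks at the changing bonds and at which of them share an atom, at nothing beyond in the molecule; the members hold up to 10 non-hydrogen atoms. The reactant is one open-chain molecule. N6 carries three substituents: a hydroxyl group, the carbonyl carbon C7 and the carbonyl carbon C9. C7 bears a carbonyl oxygen and is joined to C8. C8 is the inner carbon of a vinyl group: it bears one hydrogen and a double bond to a terminal methylene carbon. C9 bears a carbonyl oxygen and one hydrogen, and has no carbon neighbour in the reactant. In this step C9-C8 forms, C7-C8 breaks, N6-C9 breaks, and N6-C7 rises to a double bond. Two molecules result. The aldehyde `C=[CH:8][CH:9]=O` has the new C9-C8 bond, and C9 now bears the vinyl group in place of N6. The second product, `O=[C:7]=[N:6]O`, has the new double bond between N6 and C7, and C7 now bears two double bonds, one to its oxygen and one to N6. One level throughout, B3LYP-D3(BJ)/def2-SVP, gas phase, geometries and harmonic frequencies included; in this class one molecule passes through the saddle point; each barrier is taken from the minimum at the reactant end of the path. A barrier with zero-point energy is the electronic barrier plus the change in the energy that vibrations retain at absolute zero. With zero-point energy the barrier of this step reads 70.0 kcal/mol, in electronic energy 72.3 kcal/mol: they differ by the correction, -2.3 kcal/mol. 151 steps of the class are counted: their median correction is -3.2 kcal/mol, and four of five run from -4.2 kcal/mol to -2.4 kcal/mol; this step's correction lies over that range. To estimate a further step of this class, take 3.2 kcal/mol off its electronic barrier and expect to be within 1.0 kcal/mol, as for at least four in five counted steps. On this step the rule predicts 69.1 kcal/mol, the calculation finds 70.0 kcal/mol, 0.9 kcal/mol away, inside the margin; the margin is the greater distance from the median to an end of the range, so a step past the end nearer the median may still fall inside it.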